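In the reaction `CC[C:9]#[N+:6][CH2-:3].CC(C)(C)[C:7]#[CH:4]>>CC[C:9]1=[N:6][CH2:3][C:7](C(C)(C)C)=[CH:4]1`, C9 carries an ethyl group and is bonded to N6, which in turn is bonded to the methylene end C3. The structure as drawn puts a formal positive charge on N6 and a formal negative charge on C3. In the second molecule, C7 bears a tert-butyl group and C4 bears one hydrogen, with a triple bond between these two carbons. Two new bonds form, C9-C4 and C3-C7. The product `CC[C:9]1=[N:6][CH2:3][C:7](C(C)(C)C)=[CH:4]1` holds a five-membered ring with N6 in it, and C4-C7 is drawn there as a double bond, as is the former triple bond C9-N6. The step drawn here, read from left to right, is a 1,3-dipolar cycloaddition of a nitrile ylide to an alkyne.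

From the structures alone, the forecaster took C3 for the nucleophilic end of a high-energy dipole and C9 for its electrophilic end, a ranking that is probably mistaken, since in a simple nitrile ylide the nucleophilic end is usually the nitrile carbon, here C9. The forecaster reasoned that the alkyne would bring no electronic activation. The forecaster judged that so reactive a dipole would add easily. The tert-butyl group beside the forming bond at C7 should add some cost. The forecaster expected a strongly favourable reaction energy, since two pi bonds would be traded for two carbon-carbon sigma bonds. The charge separation of the dipole should also vanish in the neutral ring.

For the energies that come next, unless something else is named, barriers are counted from the separated molecules and given in electronic energy, in the gas phase, at ωB97M-V/def2-TZVP//B3LYP-D3(BJ)/def2-SVP. The climb to the saddle point comes to a 10.1 kcal/mol barrier at ωB97M-V/def2-TZVP//B3LYP-D3(BJ)/def2-SVP in the gas phase, in electronic energy, above the separated molecules. The blind forecast of 10.0 kcal/mol for the barrier in electronic energy above the separated molecules at ωB97M-V/def2-TZVP//B3LYP-D3(BJ)/def2-SVP in the gas phase came out 0.1 kcal/mol too low, which counts as a hit.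

The two partners also form a complex, which offers a second starting point for the count. From that minimum, the same saddle point carries a 13.5 kcal/mol barrier at ωB97M-V/def2-TZVP//B3LYP-D3(BJ)/def2-SVP in the gas phase, in electronic energy, above the complex of the two partners. The distance between the two zeros can also be read where the structures were optimised. Counted from the complex of the two partners the barrier in electronic energy at B3LYP-D3(BJ)/def2-SVP in the gas phase is 4.1 kcal/mol higher than counted from the separated molecules. One caution: in a basis of this size each partner borrows the other's basis functions once the two are close, which lowers the complex and the transition state by a few kcal/mol against the separated molecules (basis-set superposition).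

The next question concerns the method, with the structures kept as they are. Going through the methods, level after level on the same structures (the saddle point and the minima on both sides, from B3LYP-D3(BJ)/def2-SVP), the barrier in electronic energy above the separated molecules in the gas phase reads 7.3 kcal/mol at B3LYP-D3(BJ)/def2-SVP, 6.0 kcal/mol at B3LYP-D3(BJ)/6-31G(d), 10.0 kcal/mol at M06-2X/6-311+G(d,p) and 10.1 kcal/mol at ωB97M-V/def2-TZVP. Within that series, from B3LYP-D3(BJ)/def2-SVP to B3LYP-D3(BJ)/6-31G(d)//B3LYP-D3(BJ)/def2-SVP the barrier, counted from the separated molecules, falls by 1.3 kcal/mol; both barriers are in electronic energy in the gas phase. The other comparison is this one: from B3LYP-D3(BJ)/def2-SVP to M06-2X/6-311+G(d,p)//B3LYP-D3(BJ)/def2-SVP the barrier, counted from the separated molecules, rises by 2.7 kcal/mol; both barriers are in electronic energy in the gas phase.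

The path ends in the product. The path carries a -93.1 kcal/mol reaction energy at ωB97M-V/def2-TZVP//B3LYP-D3(BJ)/def2-SVP in the gas phase, in electronic energy, between the minima at the two ends of the path. The same ends show a -89.1 kcal/mol reaction energy at B3LYP-D3(BJ)/def2-SVP in the gas phase, in electronic energy, between the minima at the two ends of the path. The two sides show a -96.5 kcal/mol reaction energy at ωB97M-V/def2-TZVP//B3LYP-D3(BJ)/def2-SVP in the gas phase, in electronic energy, between the separate, relaxed molecules of the two sides. The blind forecast of -70.0 kcal/mol for the reaction energy in electronic energy between the separate, relaxed molecules of the two sides at ωB97M-V/def2-TZVP//B3LYP-D3(BJ)/def2-SVP in the gas phase came out 26.5 kcal/mol too high.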